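`C[C@]1(CC#N)[NH:1][CH2:6]1`

N1-H6 forms and C6-H6 breaks in the reaction `C[C@]1(CC#N)[NH:1][CH2:6]1>>C[C@]1(CC#N)[NH2+:1][CH-:6]1`. The steps of one class all share one pattern of changing bonds between the same elements; in this step a hydrogen-nitrogen bond forms and a carbon-hydrogen bond breaks; the members are steps that start from one molecule, taken from two public data sets and computed anew. For the class it counts which bonds change and which of them share an atom, nothing else in the molecule; no member has more than 9 non-hydrogen atoms.

The reactant is a neutral aziridine, a three-membered ring of two carbons and one nitrogen. N1 is the ring nitrogen, and it carries one hydrogen of its own. C6 is the ring methylene, and it carries two hydrogens, one of which is H6. The third ring atom has no label: it is a quaternary carbon and a stereocentre, and it bears a methyl group and a cyanomethyl side chain, which is a methylene joined to the cyano group. The hydrogen H6 passes between two neighbouring ring atoms, from C6 to N1, and the reaction as drawn has one molecule on each side, with no outside acid or base. What is new in the product is a pair of formal charges on adjacent ring atoms: N1 now bears two hydrogens and a positive charge, and C6 bears one hydrogen and a negative charge.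

Counted from the minimum at the reactant end of the path: electronic energies, gas phase, geometries from B3LYP-D3(BJ)/def2-SVP throughout. The barrier of this step: 68.7 kcal/mol at B3LYP/def2-SVP; 68.3 kcal/mol at B3LYP-D3(BJ)/def2-SVP; the move, -0.4 kcal/mol. Among the 223 steps of its class computed alike the median move is -0.2 kcal/mol; between -0.6 kcal/mol and +0.2 kcal/mol lie eight of ten: this step lies inside that span. In the median the class hardly moves, by -0.2 kcal/mol: what matters is the allowance; take the barrier at B3LYP/def2-SVP of a next step computed alike and add the median of its class; the barrier at B3LYP-D3(BJ)/def2-SVP should lie within 0.4 kcal/mol of that: of the steps counted, eight of ten or more bear that out. This step's own barriers, 68.7 kcal/mol at B3LYP/def2-SVP and 68.3 kcal/mol at B3LYP-D3(BJ)/def2-SVP, differ by 0.4 kcal/mol; the class's median added gives a sum of 68.5 kcal/mol, 0.2 kcal/mol away: within the allowance. This step is one of the 223 steps counted.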